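Begin with the groups on the reacting atoms, in the reaction as drawn: `COC(=O)[CH:4]=[N+:8]=[N-:2].C/[N:7]=[CH:5]/CCC#N>>COC(=O)[C@H:4]1[N:8]=[N:2][N:7](C)[C@H:5]1CCC#N`. The step drawn here, read from left to right, is a 1,3-dipolar cycloaddition of a diazo compound to an imine.

What do you see in the diazo compound? In `COC(=O)[CH:4]=[N+:8]=[N-:2]` a chain of three atoms runs C4, N8, N2. C4 carries one hydrogen and the methyl ester group, attached through its carbonyl carbon. N8, in the middle of the chain, bears the formal positive charge, and N2, at its end, bears the formal negative charge.

And the imine? In `C/[N:7]=[CH:5]/CCC#N`, C5 and N7 share a double bond. N7 carries a methyl group. C5 carries one hydrogen and a chain of two methylene groups that ends in the cyano group. No bond inside the ester group or the cyano group changes.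

Which bonds do change? Two bonds form. C4-C5 is a new bond that joins the carbon of the diazo compound to the carbon of the imine. N2-N7 is a new bond that joins the end nitrogen of the diazo compound to the imine nitrogen. C4-N8 drops to a single bond, and C5-N7 drops to a single bond. N8-N2 is drawn as a double bond on both sides of the arrow.

What is new in `COC(=O)[C@H:4]1[N:8]=[N:2][N:7](C)[C@H:5]1CCC#N`? It has a five-membered ring of C4, N8, N2, N7 and C5, and the formal charges are gone. On neighbouring ring atoms, C4 bears the ester group and a hydrogen, and C5 bears the cyano-tipped chain and a hydrogen. N7, next to C5, bears the methyl group.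

Geometries from B3LYP-D3(BJ)/def2-SVP; on them electronic energies in the gas phase, barriers from the separated molecules. +3.5 kcal/mol: by so much this step's barrier moves from B3LYP-D3(BJ)/def2-SVP, 19.6 kcal/mol, to ωB97M-V/def2-TZVP, 23.1 kcal/mol. The class's own record, 46 steps computed alike: a median move of +3.2 kcal/mol, eight of ten from +1.9 kcal/mol to +4.0 kcal/mol: this step lies inside that span. Add the class's median to a barrier at B3LYP-D3(BJ)/def2-SVP: in eight of ten or more of these steps the sum lay within 1.3 kcal/mol of the barrier at ωB97M-V/def2-TZVP; on a next step of the class allow for as much. This step's own sum, 22.8 kcal/mol, misses its barrier at ωB97M-V/def2-TZVP by 0.3 kcal/mol: within the allowance; without the median added the miss is 3.5 kcal/mol; this step is one of the 46 steps counted.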